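I start from the bonds in `Clc1ccccc1[N:3]=[N+:7]=[N-:1].C=CC(=O)[CH:4]=[CH2:8]>>C=CC(=O)[C@@H:4]1[N:1]=[N:7][N:3](c2ccccc2Cl)[CH2:8]1`. N3-C8 has to form, and N1-C4 has to form. Those are the two new bonds. C8-C4 drops to a single bond, and N3-N7 drops to a single bond. The other carbon-carbon double bond and the carbonyl group stay as drawn. The chlorophenyl ring stays on N3. N1, N7, N3, C8 and C4 make up a five-membered ring in the product.

As drawn, from left to right, this step is a 1,3-dipolar cycloaddition of an azide to an alkene.

Now the geometries. The saddle point and the minima on both sides were optimised at B3LYP-D3(BJ)/def2-SVP. Every other level here is a single point on those geometries. I have three open questions. What does each other level do to the barrier? In which direction, and by how much? What is the barrier at each level? I fix the convention before any number. Unless something else is named, an energy here is an electronic energy at B3LYP-D3(BJ)/def2-SVP in the gas phase and a barrier is counted from the separated molecules.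

I begin with the shifts. The dispersion term comes up at the geometry's own level. At B3LYP-D3(BJ)/def2-SVP, in electronic energy, the D3(BJ) dispersion term lowers the barrier, counted from the separated molecules, by 8.0 kcal/mol. Now I keep that term and change the basis set. With B3LYP-D3(BJ)/def2-SVP as the reference, B3LYP-D3(BJ)/6-31G(d)//B3LYP-D3(BJ)/def2-SVP gives a barrier, counted from the separated molecules, that is 1.4 kcal/mol lower, in electronic energy in the gas phase. I change the basis set once more. With B3LYP-D3(BJ)/def2-SVP as the reference, B3LYP-D3(BJ)/def2-TZVP//B3LYP-D3(BJ)/def2-SVP gives a barrier, counted from the separated molecules, that is 3.3 kcal/mol higher, in electronic energy in the gas phase. Then I move to another functional, and I take the same two basis sets in the same order. With B3LYP-D3(BJ)/def2-SVP as the reference, M06-2X/6-31G(d)//B3LYP-D3(BJ)/def2-SVP gives a barrier, counted from the separated molecules, that is 3.0 kcal/mol higher, in electronic energy in the gas phase. The second basis set comes next. With B3LYP-D3(BJ)/def2-SVP as the reference, M06-2X/def2-TZVP//B3LYP-D3(BJ)/def2-SVP gives a barrier, counted from the separated molecules, that is 7.4 kcal/mol higher, in electronic energy in the gas phase.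

With the shifts done, I want the barriers themselves. I keep the same order of levels. With the saddle point and the minima on both sides kept as optimised at B3LYP-D3(BJ)/def2-SVP, the barrier in electronic energy above the separated molecules in the gas phase comes to 8.2 kcal/mol at B3LYP-D3(BJ)/def2-SVP, 16.2 kcal/mol at B3LYP/def2-SVP, 6.8 kcal/mol at B3LYP-D3(BJ)/6-31G(d), 11.5 kcal/mol at B3LYP-D3(BJ)/def2-TZVP, 11.2 kcal/mol at M06-2X/6-31G(d) and 15.6 kcal/mol at M06-2X/def2-TZVP.

The reaction energies get their own turn. Where do the products lie against the reactants at each level? I begin at the reference, with a reaction energy of -27.3 kcal/mol between the separate, relaxed molecules of the two sides, in electronic energy at B3LYP-D3(BJ)/def2-SVP in the gas phase. Next to it I set a reaction energy of -20.8 kcal/mol between the separate, relaxed molecules of the two sides, in electronic energy at B3LYP/def2-SVP//B3LYP-D3(BJ)/def2-SVP in the gas phase. The two basis sets give a reaction energy of -29.4 kcal/mol between the separate, relaxed molecules of the two sides, in electronic energy at B3LYP-D3(BJ)/6-31G(d)//B3LYP-D3(BJ)/def2-SVP in the gas phase and then a reaction energy of -21.7 kcal/mol between the separate, relaxed molecules of the two sides, in electronic energy at B3LYP-D3(BJ)/def2-TZVP//B3LYP-D3(BJ)/def2-SVP in the gas phase. The remaining pair of levels brings a reaction energy of -34.8 kcal/mol between the separate, relaxed molecules of the two sides, in electronic energy at M06-2X/6-31G(d)//B3LYP-D3(BJ)/def2-SVP in the gas phase and then a reaction energy of -28.0 kcal/mol between the separate, relaxed molecules of the two sides, in electronic energy at M06-2X/def2-TZVP//B3LYP-D3(BJ)/def2-SVP in the gas phase.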